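The forecaster saw the two drawn structures, `CNc1cc[nH]n1` and `CN[C@H]1[C+]=CN[N-]1`, the list of bonds that change, and the method to be used. It saw no energy, no length and no geometry from the calculation.

What do the structures say by themselves? The labelled reaction is `CN[c:7]1[n:8][nH:6]c[cH:1]1>>CN[C@@H:7]1[N-:8][NH:6]C=[C+:1]1`. H1 sits on the ring carbon C1 in the reactant and on the neighbouring ring carbon C7 in the product. C1-H1 breaks and C7-H1 forms. C7 carries the methylamino group and, in the product, four single bonds. As drawn, N8 bears a negative formal charge and C1 a positive one. H1, C1 and C7 are the three reacting atoms, so the transition state holds a ring of three atoms.

How high should the barrier be? The forecaster reasoned that the reactant is a stabilised heterocycle and that the product is a charge-separated ring without that stabilisation. It concluded that the step should cost a great deal of energy, and that the barrier should be no smaller than that cost. The forecaster thought that the methylamino group would give no help to the positive charge on C1. It expected the nitrogen N8 to take up the negative charge in part.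

Where should the transition state lie? The forecaster argued that a product so high above the reactant should have a transition state that looks like it. It expected the C1-H1 bond to be stretched and the C7-H1 bond to be close to its final length. The hydrogen would bridge the two carbons unevenly, leaning toward C7.

Now the geometry from the calculation. The reactant has C1-H1 at 1.09 Å at the reactant end of the path. The saddle point shows C7-H1 at 1.16 Å and C1-H1 at 1.69 Å at the transition state. The product then has C7-H1 at 1.12 Å at the product end of the path.

How far have the two bonds changed at that point? For what comes next, the bond orders are of Wiberg's kind, in the IAO basis and the charges are IAO charges, at B3LYP-D3(BJ)/def2-SVP. The calculation gives C7-H1 with a bond order of 0.71 at the transition state and C1-H1 with a bond order of 0.15. In terms of progress, the two forming and breaking bonds have made 86% of their change in bond order on average. On the two bonds side by side, C1-H1 and C7-H1 are about equally far along at the transition state. As for the course of the path, the path has a single stage.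

What does the hydrogen carry while it moves? The calculation gives a charge of 0.14 e on H1 at the reactant end of the path and then a charge of 0.24 e on H1 at the transition state.

How high is the saddle point? For the energies, the level is ωB97M-V/def2-TZVP//B3LYP-D3(BJ)/def2-SVP in the gas phase and the energies are given in electronic energy, unless something else is named; a barrier is counted from the minimum at the reactant end of the path. The calculation gives a barrier of 90.2 kcal/mol in electronic energy above the minimum at the reactant end of the path at ωB97M-V/def2-TZVP//B3LYP-D3(BJ)/def2-SVP in the gas phase. The step as a whole comes with a reaction energy of 89.4 kcal/mol in electronic energy between the minima at the two ends of the path at ωB97M-V/def2-TZVP//B3LYP-D3(BJ)/def2-SVP in the gas phase. With other methods, the same saddle point gives a barrier in electronic energy above the minimum at the reactant end of the path in the gas phase of 93.0 kcal/mol at B3LYP-D3(BJ)/def2-SVP, 92.6 kcal/mol at M06-2X/def2-TZVP and 90.2 kcal/mol at ωB97M-V/def2-TZVP.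

What became of the guesses? On the barrier, the blind forecast of 86.0 kcal/mol for the barrier in electronic energy above the minimum at the reactant end of the path at ωB97M-V/def2-TZVP//B3LYP-D3(BJ)/def2-SVP in the gas phase came out 4.2 kcal/mol too low. On the place of the saddle point, the blind forecast that the transition state would be late holds: the transition state is late. On the forming bond, the blind forecast of 1.27 Å for C7-H1 at the transition state came out 0.11 Å too long, which counts as a hit. On the breaking bond, the forecast of 1.43 Å for C1-H1 came out 0.26 Å too short.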